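Question: how does the ring-forming addition of `C=CC=O` to `C=COCC` run along its path, where does the transition state lie, and how high is the barrier?

Start with the structures as drawn. In `[CH2:4]=[CH:6][CH:8]=[O:9]` a chain of four atoms runs from the methylene carbon C4 through C6 and C8 to the carbonyl oxygen O9, with double bonds drawn at both ends of the chain. In `CCO[CH:5]=[CH2:1]` the methylene carbon C1 is doubly bonded to C5, and C5 bears the ethoxy group. The product `CCO[C@@H:5]1[O:9][CH:8]=[CH:6][CH2:4][CH2:1]1` is a six-membered ring. C4-C1 forms and O9-C5 forms. C4-C6 drops to a single bond, C8-O9 drops to a single bond, C1-C5 drops to a single bond, and C6-C8 rises to a double bond. In the product C5 carries two oxygen atoms, the ring oxygen O9 and that of the ethoxy group. At the transition state the reacting atoms form a ring of six atoms, in the exo arrangement.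

What would one expect from these structures alone? The forecaster reasoned that the ethoxy group pushes electron density onto C1, and that C4 should be the electrophilic end of the enal. It therefore expected C4-C1 to run ahead of O9-C5, with the positive character growing on C5 expected to be steadied by the ethoxy oxygen. The forecaster thought that no intermediate would appear between the two bond formations, so the path should consist of one stage. The barrier was expected to profit from the match of the two partners. The forecaster judged that the transition state should come early, since it expected ring formation to release energy.

Now the calculation. Two conventions apply throughout: bond orders are Wiberg bond orders in the IAO basis and charges are IAO charges, and energies are given in electronic energy at B3LYP-D3(BJ)/def2-SVP in the gas phase, unless something else is named, and a barrier is counted from the complex of the two partners.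

Look at the two new bonds at the top of the profile: 37% into the stretch of the path in which the bonds change, the electronic energy at B3LYP-D3(BJ)/def2-SVP in the gas phase stands at 14.3 kcal/mol above the complex of the two partners; C4-C1 is 1.99 Å long (bond order 0.50), O9-C5 is 2.41 Å long (0.16). Where does the saddle point lie? The transition state comes at 37% of the stretch of the path in which the bonds change. On its position, the blind forecast that the transition state would be early holds: judged by how far the bond changes have come, the transition state is early.

The height of the profile is a barrier in electronic energy above the complex of the two partners at B3LYP-D3(BJ)/def2-SVP in the gas phase that comes to 14.3 kcal/mol. A single-point energy on the same geometry yields a barrier in electronic energy above the complex of the two partners at ωB97M-V/def2-TZVP//B3LYP-D3(BJ)/def2-SVP in the gas phase that comes to 19.2 kcal/mol. The blind forecast of 19.0 kcal/mol for the barrier in electronic energy above the complex of the two partners at B3LYP-D3(BJ)/def2-SVP in the gas phase was 4.7 kcal/mol too high.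

What to look at next is the carbon-oxygen contact, and where each new bond reaches its midpoint. In the calculation C4-C1 is half changed at 37% of the stretch of the path in which the bonds change, while O9-C5 is half changed at 67% of that stretch. As for the sequence, the blind forecast that C4-C1 would change before O9-C5 along the path holds: along the path C4-C1 changes before O9-C5.

The number of stages is the remaining question: the forecast that the path would run in one stage holds: the path has a single stage.

Finally the product end, where both new bonds of the ring can be read side by side: 100% into the stretch of the path in which the bonds change, the electronic energy at B3LYP-D3(BJ)/def2-SVP in the gas phase stands at 20.4 kcal/mol below the complex of the two partners; C4-C1 is 1.54 Å long (bond order 0.99), O9-C5 is 1.54 Å long (0.84).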